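`O=[S@@:9]1[CH2:3][C:4](c2ccccc2Cl)=[CH:7][CH2:1][O:6]1`

An ortho-chlorophenyl group sits on C4 of the ring in `O=[S@@:9]1[CH2:3][C:4](c2ccccc2Cl)=[CH:7][CH2:1][O:6]1`, and C4 is a reacting atom. Beside C4 stand two other reacting carbons: C3, a methylene that joins C4 to the sulfur S9, and C7, which carries one hydrogen and is double-bonded to C4. C7 is joined to C1, another methylene, and C1 carries the ring oxygen O6. O6 is bonded to S9, and that closes a ring of six atoms. S9 also carries an oxygen outside the ring, drawn with a double bond, and the sulfur is drawn with a fixed handedness.

The change as drawn is `O=[S@@:9]1[CH2:3][C:4](c2ccccc2Cl)=[CH:7][CH2:1][O:6]1>>O=[S:9]=[O:6].Clc1ccccc1[C:4](=[CH2:3])[CH:7]=[CH2:1]`. The step drawn here, read from left to right, is a retro-hetero-Diels-Alder loss of sulfur dioxide from a sultine to a diene.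

Two bonds break, and both are ring bonds. C3-S9 is lost on the carbon side of the sulfur. C1-O6 is lost on the far side of the ring oxygen. C3-C4 rises to a double bond. C7-C1 rises to a double bond. C4-C7 drops to a single bond. O6-S9 rises to a double bond. No two atoms that stood apart in the sultine become bonded. At the saddle point the reacting atoms form a ring of six atoms, endo in shape.

One product is sulfur dioxide, `O=[S:9]=[O:6]`, in which S9 bears O6 and the other oxygen. The other is the diene `[CH2:1]=[CH:7][C:4](=[CH2:3])c1ccccc1Cl`, with C3 and C1 as methylene ends, the ortho-chlorophenyl group on C4 and one hydrogen on C7.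

Both barriers are electronic energies in the gas phase, counted from the reactant at its lowest located minimum, on geometries from B3LYP-D3(BJ)/def2-SVP. The barrier of this step: 20.9 kcal/mol at B3LYP/def2-SVP; 19.6 kcal/mol at B3LYP-D3(BJ)/def2-SVP; the move, -1.3 kcal/mol. Its class, 105 steps computed alike, has a median of -0.6 kcal/mol for that change, with eight of ten from -2.0 kcal/mol to +0.1 kcal/mol: this step lies inside that span. Add the class's median to a barrier at B3LYP/def2-SVP: in eight of ten or more of these steps the sum lay within 1.4 kcal/mol of the barrier at B3LYP-D3(BJ)/def2-SVP; on a next step of the class allow for as much. This step's own sum, 20.3 kcal/mol, misses its barrier at B3LYP-D3(BJ)/def2-SVP by 0.7 kcal/mol: within the allowance; without the median added the miss is 1.3 kcal/mol; this step is one of the 105 steps counted.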